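Let us start at the board with what the drawings give us. We write the step for the cyclopropyl member: `C/[C:7]([CH3:4])=[CH:5]/[CH:8]=[N:2]/C1CC1>>C[C:7](=[CH2:4])/[CH:5]=[CH:8]\[NH:2]C1CC1`. The other member of the pair is `CC(C)=C/C=N/c1ccc([N+](=O)[O-])cc1`, with the same atoms reacting. On N2 sits the one group that differs: a cyclopropyl ring in one member, a 4-nitrophenyl ring in the other. N2 is itself a reacting atom: H4-N2 forms and H4-C4 breaks. The varied group therefore stands directly on the atom that takes up H4. Along the chain, C4-C7 rises to a double bond, C7-C5 drops to a single bond, C5-C8 rises to a double bond and C8-N2 drops to a single bond.

What should a group on N2 do to this step? The forecaster pictured N2 reaching out to take the hydrogen, and it reasoned that this would need electron density on the nitrogen. A cyclopropyl group was expected to donate through its bent bonds and to leave the nitrogen its basicity. The 4-nitrophenyl group was expected to pull electron density away from N2 by conjugation. The forecaster argued that this ring would also stabilize the reactant imine. The forecaster concluded that the cyclopropyl member would have the lower barrier. It also guessed how wide the gap would be.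

Now the two barriers. Energies are given in electronic energy at ωB97M-V/def2-TZVP//B3LYP-D3(BJ)/def2-SVP in the gas phase, unless something else is named, and a barrier is counted from the reactant at its lowest located minimum. The blind forecast that the cyclopropyl member would have the lower barrier does not hold: the barrier in electronic energy above the reactant at its lowest located minimum at ωB97M-V/def2-TZVP//B3LYP-D3(BJ)/def2-SVP in the gas phase for the 4-nitrophenyl member, 28.8 kcal/mol, is lower than that for the cyclopropyl member, 32.4 kcal/mol. The blind forecast of 3.0 kcal/mol for the gap by which the cyclopropyl member would lie below the other, both barriers taken in electronic energy above the reactant at its lowest located minimum at ωB97M-V/def2-TZVP//B3LYP-D3(BJ)/def2-SVP in the gas phase, came out 6.6 kcal/mol too large. Read from one member to the other, the barrier in electronic energy above the reactant at its lowest located minimum at ωB97M-V/def2-TZVP//B3LYP-D3(BJ)/def2-SVP in the gas phase of the 4-nitrophenyl member lies 3.6 kcal/mol below that of the cyclopropyl member.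

What do the two transition states look like? The group sits on N2. The bond to ask about is H4-N2, and then H4-C4 at the other end of the transfer. We need a measure of bond change for this: the bond orders are of Wiberg's kind, in the IAO basis, at B3LYP-D3(BJ)/def2-SVP. The two members are about the same in the H4-N2 distance, the H4-C4 distance, the mean share of their change in bond order that the two forming and breaking bonds have made and the synchronicity, all at the transition state. Inside the 4-nitrophenyl member, H4-C4 and H4-N2 are about equally far along at the transition state of the 4-nitrophenyl member. As for the place on the path, the transition state is central in both members.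

Where does the step end? The product is `[CH2:4]=[C:7](C)/[CH:5]=[CH:8]\[NH:2]C1CC1` in the cyclopropyl member and `[CH2:4]=[C:7](C)/[CH:5]=[CH:8]\[NH:2]c1ccc([N+](=O)[O-])cc1` in the other, with the former H4 now on N2. The reaction energy in electronic energy between the separate, relaxed molecules of the two sides at ωB97M-V/def2-TZVP//B3LYP-D3(BJ)/def2-SVP in the gas phase for the cyclopropyl member, 5.8 kcal/mol, is higher than that for the 4-nitrophenyl member, 1.6 kcal/mol.

One last look at the barriers, now from the method that gave the geometries. The barrier in electronic energy above the reactant at its lowest located minimum at B3LYP-D3(BJ)/def2-SVP in the gas phase for the cyclopropyl member, 28.6 kcal/mol, is higher than that for the 4-nitrophenyl member, 24.7 kcal/mol.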